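Read off the structures as drawn, the step is `Cc1ccccc1[C@@H]([C@@H]1CCCN(Cc2ccccc2)C1=O)[OH:9].CC(C)[C:4](=O)[n+:1]1ccc(N2CCCC2)cc1.CC(C)C(=O)[O-:2]>>Cc1ccccc1[C@@H]([C@@H]1CCCN(Cc2ccccc2)C1=O)[O:9][C:4](=O)C(C)C.CC(C)C(=O)[OH:2].c1c[n:1]ccc1N1CCCC1`. C4 carries an isopropyl group and a carbonyl oxygen, and it is bonded to N1, the ring nitrogen of a pyridinium ion with a formal positive charge. A pyrrolidine ring stands on the pyridinium carbon opposite N1. O9 is the hydroxyl oxygen of the substrate, and H9 is its hydrogen. The carbon bearing O9 also carries a methyl-substituted phenyl ring and is bonded to the ring carbon next to the amide carbonyl, and the amide nitrogen bears a benzyl group. That carbon and its ring neighbour are both drawn as stereocentres. O2 belongs to the isobutyrate and carries the formal negative charge.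

The change drawn is an acyl transfer from an acyl pyridinium ion to an alcohol, with a carboxylate taking the proton. O9-C4 forms and H9-O2 forms; C4-N1 breaks and O9-H9 breaks. On the right of the drawing, O9 belongs to an ester, O2 belongs to the neutral acid, and N1 is an uncharged pyridine nitrogen.

The drawing leaves the transition state open. Throughout, bond orders are Wiberg values, from GFN2-xTB. Is H9 nearer to O9 or to O2 in the transition state? How much of the link between C4 and N1 remains there, and how much of the link between C4 and O9 exists?

The bonds that break are intact in the reactants, and the calculation shows C4-N1 measuring 1.46 Å at the start of the path and O9-H9 measuring 1.00 Å at the start of the path. The saddle point shows lengths of 1.90 Å for O9-C4 and 1.11 Å for H9-O2 and 1.53 Å for C4-N1 and 1.33 Å for O9-H9 at the transition state.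

How do those same four bonds stand in bond order? For the new bonds, the computed structure shows O9-C4 with a bond order of 0.40 and H9-O2 with a bond order of 0.55. The bonds that break carry C4-N1 with a bond order of 0.82 and O9-H9 with a bond order of 0.28. The product has O9-C4 of length 1.36 Å in the path's last minimum and H9-O2 measuring 0.98 Å at the end of the path.

How high is the barrier, and where does the step finish? For the energies, counting starts at the minimum on the reactant side, with gas-phase electronic energy; in that minimum the molecules form one complex. Energies and structures were produced by a neural network potential named OrbMol v2. The potential imitates ωB97M-V with def2-TZVPD. A small network taught on like steps at the potential's target DFT level adjusted the electronic energies and left the geometries unchanged. The climb to the saddle point comes out as a 13.0 kcal/mol barrier. For the step as a whole, the calculation finds an energy change of -13.0 kcal/mol between the two end minima, where the products stay together as one complex. The start is one located arrangement of the partners, in one conformer, which need not be the lowest. Zero-point energy is missing from the electronic energies, and a hydrogen moves in this step. At the end of this path the pyridine has left the carbon; a shallow tetrahedral adduct on the way is not ruled out at the reference level.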